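`C[N-:8][N+:2]#[C:6]c1ccccc1.C[C:4]#[C:9]CO`

A methyl group sits on N8, the nitrogen with the formal negative charge, and a phenyl ring sits on C6 of `C[N-:8][N+:2]#[C:6]c1ccccc1`. Between these two atoms stands N2, which carries the formal positive charge and is joined to C6 by a triple bond. In `C[C:4]#[C:9]CO`, the triple bond C4-C9 bears a methyl group on C4 and a hydroxymethyl group on C9. The step as drawn is `C[N-:8][N+:2]#[C:6]c1ccccc1.C[C:4]#[C:9]CO>>C[n:8]1[n:2][c:6](-c2ccccc2)[c:4](C)[c:9]1CO`. The step drawn here, read from left to right, is a 1,3-dipolar cycloaddition of a nitrile imine to an alkyne. Each end of the three-atom unit N8, N2, C6 meets one end of the alkyne: C6-C4 forms, and N8-C9 forms. The product `Cc1c(-c2ccccc2)nn(C)c1CO` therefore holds a five-membered ring with two adjacent nitrogens. In that ring, the carbon bearing the methyl group lies next to the carbon bearing the phenyl ring, and the carbon bearing the hydroxymethyl group lies next to the nitrogen bearing the methyl group.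

The saddle point and the minima on both sides were optimised at B3LYP-D3(BJ)/def2-SVP, and every other level here is a single point on those geometries. How high is the barrier at the level of the optimisation? What do the single points at B3LYP/def2-SVP and M06-2X/6-311+G(d,p) give for it?

What follows is electronic energy at B3LYP-D3(BJ)/def2-SVP in the gas phase wherever nothing else is named, with each barrier counted from the complex of the two partners. For the level of the optimisation, the calculation gives a barrier in electronic energy above the complex of the two partners at B3LYP-D3(BJ)/def2-SVP in the gas phase that comes to 15.3 kcal/mol. The first single point yields a barrier in electronic energy above the complex of the two partners at B3LYP/def2-SVP//B3LYP-D3(BJ)/def2-SVP in the gas phase that comes to 16.6 kcal/mol. The second single point yields a barrier in electronic energy above the complex of the two partners at M06-2X/6-311+G(d,p)//B3LYP-D3(BJ)/def2-SVP in the gas phase that comes to 16.6 kcal/mol.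

Now the reaction energies, in the same order of levels. The level of the optimisation returns a -95.4 kcal/mol reaction energy in electronic energy between the minima at the two ends of the path at B3LYP-D3(BJ)/def2-SVP in the gas phase. The first single point delivers a -93.8 kcal/mol reaction energy in electronic energy between the minima at the two ends of the path at B3LYP/def2-SVP//B3LYP-D3(BJ)/def2-SVP in the gas phase. The second single point delivers a -98.3 kcal/mol reaction energy in electronic energy between the minima at the two ends of the path at M06-2X/6-311+G(d,p)//B3LYP-D3(BJ)/def2-SVP in the gas phase.

What separates each single-point barrier from the barrier at the level of the optimisation? Set against B3LYP-D3(BJ)/def2-SVP, B3LYP/def2-SVP//B3LYP-D3(BJ)/def2-SVP raises the barrier, counted from the complex of the two partners, by 1.3 kcal/mol, both in electronic energy in the gas phase. Set against B3LYP-D3(BJ)/def2-SVP, M06-2X/6-311+G(d,p)//B3LYP-D3(BJ)/def2-SVP raises the barrier, counted from the complex of the two partners, by 1.3 kcal/mol, both in electronic energy in the gas phase.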